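`CC(=O)c1ccc([C@@H:4]([F:5])[CH2:3][SiH3:1])cc1`

Three bonds have to be made or broken, Si1-F5, Si1-C3 and C4-F5, in the reaction as drawn: `CC(=O)c1ccc([C@@H:4]([F:5])[CH2:3][SiH3:1])cc1>>CC(=O)c1ccc([CH:4]=[CH2:3])cc1.[F:5][SiH3:1]`. The step drawn here, read from left to right, is a four-centre beta-elimination of a 2-substituted ethylsilane. The reactant `CC(=O)c1ccc([C@@H:4]([F:5])[CH2:3][SiH3:1])cc1` is a benzene ring with two substituents in para positions: an acetyl group and a two-carbon chain joined to the ring through C4. C4 is a stereocentre as drawn, and it carries F5, one hydrogen, the ring and C3. C3 is a methylene carbon bonded to Si1, the silicon of a silyl group with three hydrogens on it. On this side Si1 and F5 stand on neighbouring carbons, with no bond between them. The product side holds two separate molecules. One is `[CH2:3]=[CH:4]c1ccc(C(C)=O)cc1`, whose vinyl group consists of C4 and C3. There C3-C4 rises to a double bond, C3 is a methylene end, and C4 is a stereocentre no longer. The other is fluorosilane, `[F:5][SiH3:1]`. F5 passes from C4 to Si1, which closes the new bond Si1-F5, and Si1-C3 is lost, which parts the silicon from the carbon chain. One set of geometries, optimised at B3LYP-D3(BJ)/def2-SVP, serves both levels; electronic energies in the gas phase are used throughout; reaction energies are differences between the separate, relaxed molecules of the two sides. At B3LYP/def2-SVP this step's reaction energy is -15.2 kcal/mol; at B3LYP-D3(BJ)/def2-SVP it is -9.8 kcal/mol: a shift of +5.4 kcal/mol. For this class (158 counted steps), shifts run from +4.3 kcal/mol to +7.7 kcal/mol in eight cases of ten, with a median of +5.8 kcal/mol; among those counted, this step lies inside that span. For a further step in this class, the reaction energy at B3LYP-D3(BJ)/def2-SVP is estimated as the one at B3LYP/def2-SVP plus 5.8 kcal/mol, with a margin of 1.9 kcal/mol (how far the span above reaches from its median); the margin tells how well the one level can stand in for the other in this class, not how accurate either is. Worked on this step, -15.2 kcal/mol plus 5.8 kcal/mol makes -9.4 kcal/mol; the calculation at B3LYP-D3(BJ)/def2-SVP has -9.8 kcal/mol; the difference, 0.4 kcal/mol, is inside the margin.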